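Let us start with what the drawings give us. The hydrogen member is `[H]/[N:3]=[C:4](\O)[N:8]=[C:5](N)N` and the methyl member is `C/[N:3]=[C:4](\O)[N:8]=[C:5](N)N`. In both, N3 is an imine nitrogen doubly bonded to C4, C4 carries a hydroxyl group and is joined to N8, and N8 is doubly bonded to C5, which carries two amino groups. The step closes a ring: C5-N3 forms, and the reacting atoms make a ring of four atoms at the transition state. For the hydrogen member the whole step is `[H]/[N:3]=[C:4](\O)[N:8]=[C:5](N)N>>N[C:5]1(N)[N:8]=[C:4](O)[NH:3]1`. The one thing that we change is the group on N3, and N3 is itself an atom that gains a bond.

What would one say from the structures alone? The forecaster reasoned that a methyl group on N3 would make its lone pair a somewhat stronger nucleophile. It thought that this alone would help the methyl member a little. The forecaster argued that the group on N3 would be pressed between the hydroxyl group on C4 and the two amino groups on C5 as the small ring closes. It judged that this second effect would outweigh the electronic one, and it expected the hydrogen member to have the lower barrier by a small margin.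

Before any energy goes on the board, our convention: unless something else is named, an energy here is an electronic energy at ωB97M-V/def2-TZVP on geometries from B3LYP-D3(BJ)/def2-SVP in the gas phase, and a barrier is counted from the minimum at the reactant end of the path. On the order of the two members, the blind forecast that the hydrogen member would have the lower barrier does not hold: the barrier in electronic energy above the minimum at the reactant end of the path at ωB97M-V/def2-TZVP//B3LYP-D3(BJ)/def2-SVP in the gas phase for the methyl member, 39.3 kcal/mol, is lower than that for the hydrogen member, 41.8 kcal/mol. As for the size of the gap, the blind forecast of 2.0 kcal/mol for the gap by which the hydrogen member would lie below the other, both barriers taken in electronic energy above the minimum at the reactant end of the path at ωB97M-V/def2-TZVP//B3LYP-D3(BJ)/def2-SVP in the gas phase, came out 4.5 kcal/mol too large. Going from one member to the other, the calculation finds that the barrier in electronic energy above the minimum at the reactant end of the path at ωB97M-V/def2-TZVP//B3LYP-D3(BJ)/def2-SVP in the gas phase of the methyl member lies 2.5 kcal/mol below that of the hydrogen member.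

Now we look at the two transition states, and the bond to ask about is the one that N3 makes. A word on the measure we use: the bond orders are of Wiberg's kind, in the IAO basis, at B3LYP-D3(BJ)/def2-SVP. For the new bond, the share of its change in bond order that C5-N3 has made at the transition state of the hydrogen member, 70%, is larger than that at the transition state of the methyl member, 62%. On position along the path, the transition state is late in both members. Where does the step end in each case? In the computed energies, the reaction energy in electronic energy between the minima at the two ends of the path at ωB97M-V/def2-TZVP//B3LYP-D3(BJ)/def2-SVP in the gas phase for the hydrogen member, 38.7 kcal/mol, is higher than that for the methyl member, 35.0 kcal/mol. Then the geometry at the saddle points, where C5-N3 at the transition state of the hydrogen member, 1.81 Å, is shorter than that bond at the transition state of the methyl member, 1.87 Å. Does the C5-N3 distance at the transition state go along with the barrier here? In this pair the lower barrier in electronic energy above the minimum at the reactant end of the path at ωB97M-V/def2-TZVP//B3LYP-D3(BJ)/def2-SVP in the gas phase goes with the longer C5-N3 distance at the transition state.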